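A: `CC(=O)N(C)[C:7](N)([OH:4])[CH2:10]C>>CC(=O)N(C)[C:7](N)=[O:4].C[CH3:10]` is the first reaction, and `C[C@@H:6]1[C:12](=O)[NH:9][C@H:2]1C>>[H]/[N:9]=[CH:2]\C.C[CH:6]=[C:12]=O` is the second.

B: Between the loss of ethane from the amino alcohol and the splitting of the four-membered lactam, which has the higher barrier in electronic energy, which in free energy, and what happens to the gap between them on the way?

A: Start with the ethane side. The reactant `C[CH2:10][C:7](N)([OH:4])N(C)C(C)=O` is an open chain. C7 carries four different groups: an amino group, a hydroxyl group made of O4 and H4, an ethyl group joined through its methylene carbon C10, and a nitrogen that bears a methyl group and an acetyl group.

B: Stay on H4. It sits on O4, and O4 reaches C10 through C7, two bonds away.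

A: H4 goes over to C10. C10-H4 forms and O4-H4 breaks. C7-C10 breaks in the same step, and C7-O4 rises to a double bond. At the transition state the reacting atoms C7, O4, H4 and C10 form a ring of four atoms.

B: Read the ends for me: what has become of C10, and what of C7.

A: C10 starts as the methylene carbon of the ethyl group and ends as a methyl carbon. With the methyl group it was always bonded to, it makes ethane, `CC`. C7 ends as a carbonyl carbon, still bonded to the amino group and to the nitrogen with its methyl and acetyl groups. That product, `CC(=O)N(C)C(N)=O`, is a urea with an acetyl group on one nitrogen. No ring appears in any drawn species here: the ring of four atoms belongs to the transition state alone.

B: The amino group on C7 keeps both its hydrogens, then, and the acetyl group is untouched. Now the lactam.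

A: The second reaction starts from `C[C@@H:2]1[NH:9][C:12](=O)[C@H:6]1C`, a ring of four atoms running from C2 to N9, on to C12, on to C6 and back to C2. C12 is the carbonyl carbon and N9 is the amide nitrogen, with one hydrogen on it. C2 and C6 each bear one methyl group and one hydrogen.

B: C2-C6 and N9-C12 stand opposite each other in that ring and share no atom.

A: Those are the bonds that go: C2-C6 breaks and N9-C12 breaks. The other pair of ring bonds stays, and each changes its order: C6-C12 rises to a double bond, and C2-N9 rises to a double bond. At the transition state the reacting atoms form a ring of four atoms.

B: Read the products off C12 and N9.

A: C12 keeps its oxygen and, with its double bond to C6, is the carbon of methylketene that bears oxygen, `CC=C=O`. N9 keeps its hydrogen and is double-bonded to C2, which still holds its methyl group: that is the imine `[H]/N=C\C`. The lactam ring is gone at the end, and neither product holds a ring.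

B: Now lay the two drawings side by side.

A: Each reactant holds an amide carbonyl group, and each reaction loses one carbon-carbon single bond. Each ends with a double bond that was a single bond at the start: between carbon and oxygen in the first reaction, between carbon and nitrogen and between two carbons in the second. The first reaction starts from an open chain and the second from a ring. A hydrogen changes its place in the first reaction, and in the second every hydrogen stays on its atom. Side by side on the drawings, one or more of the bonds that form or break in the first reaction end at a hydrogen atom, in the second reaction none does; both start from one molecule and end as more than one; the two are paired because their electronic barriers lie within 5.0 kcal/mol, their heavy atoms within three, they share no molecule and are not of one class.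

B: Keep H4 in view, on O4 at the start and on C10 at the end.

A: The level is ωB97M-V/def2-TZVP on geometries from B3LYP-D3(BJ)/def2-SVP in the gas phase throughout; each barrier is counted from the minimum at the reactant end of the path. A frequency calculation at B3LYP-D3(BJ)/def2-SVP gives the zero-point and thermal terms; the temperature is 298.15 K. For the first reaction, in kcal/mol: 71.7 in electronic energy, 66.0 with zero-point energy, 66.4 as an enthalpy, 65.2 as a free energy (harmonic, 1 atm), 65.5 as a free energy (low modes after Grimme, 1 M). The barrier of the second reaction, kind by kind, in kcal/mol: 67.4 (electronic energy), 64.5 (with zero-point energy), 64.7 (enthalpy), 64.4 (free energy, harmonic, 1 atm), 64.3 (free energy, low modes after Grimme, 1 M). A move of the standard state from 1 atm to 1 M changes neither free-energy barrier: one species goes in and one saddle point comes out in each reaction. What is left of the last step once the standard state is set aside, +0.3 in the first reaction and -0.1 kcal/mol in the second, is the low modes' treatment after Grimme. In electronic energy the first reaction's barrier is the higher by 4.3 kcal/mol, in free energy (low modes after Grimme, 1 M) by 1.2 kcal/mol: the gap has shrunk by 3.1 kcal/mol. Step by step, the first reaction's barrier less the second's changes by -2.8 with zero-point energy, by +0.2 on the way to enthalpy, by -0.9 on the way to free energy and by +0.4 kcal/mol in the last step; a plus raises the first reaction's barrier against the second's. The largest of the four parts is that of zero-point energy; that step leads in 81 of every 100 pairs of this kind (a hydrogen at the changing bonds in one reaction alone; both from one molecule to more than one) chosen as this one is, computed alike, in which one step leads at all. Zero-point energy shifts the first reaction's barrier by -5.7 and the second reaction's by -2.9 kcal/mol; the lower of the two steps is the first reaction's.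

B: O4-H4 is the hydroxyl bond on C7, the carbon that also carries the amino group and, through C10, the ethyl group.

A: As drawn, the first reaction starts with fourteen bonds to hydrogen, the second with nine. Above 2,500 cm-1 the first reaction has fourteen modes in the reactant and thirteen at the saddle point, the second nine and nine; in both the first count equals the number of bonds to hydrogen atoms; in the first reaction one bond to hydrogen breaks, O4-H4, and one such mode is missing at the saddle point; in the second reaction none breaks and none is missing. The modes above 2,500 cm-1 move the first reaction's barrier by -5.6 and the second's by -0.1 kcal/mol: the first reaction's part is the lower; all other modes together move the first's by -0.1 and the second's by -2.8 kcal/mol. The zero-point step is the lower where a hydrogen is among the atoms whose bonds form or break, as in 82 of 100 pairs of this kind; here every pair of the kind is counted, whichever step leads, and only the two zero-point steps are compared. The modes above 2,500 cm-1 are the stretches of the bonds to hydrogen; in the first reaction the hydrogen whose bond breaks has no such stretch at the saddle point, and that stretch's zero-point energy comes off the barrier; all other modes together close again 2.7 kcal/mol of the gap of 5.5 kcal/mol that the modes above 2,500 cm-1 put between the two zero-point steps.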